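What do these two molecules do to each other, bond by bond?

Read the groups on the reacting atoms straight off the drawing of the step: `CCC(=O)[N-:2][N+:6](C)=[CH2:8].Cl[C:9]#[CH:7]>>CCC(=O)[N:2]1[N:6](C)[CH2:8][C:9](Cl)=[CH:7]1`. The step drawn here, read from left to right, is a 1,3-dipolar cycloaddition of an azomethine imine to an alkyne.

The left-hand molecule is built on a chain of three atoms: N2, N6 and C8. N2 carries a formal negative charge and bears a propanoyl group, whose carbonyl carbon stands directly on N2. N6 carries a formal positive charge and bears a methyl group. C8 is a methylene end, joined to N6 by a double bond. The two formal charges cancel, and the molecule as drawn is neutral overall.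

The right-hand molecule is an alkyne of two carbons. C9 bears the chlorine, C7 bears a hydrogen, and a triple bond joins them. Each of these two carbons has just that one substituent.

Now take the bonds, one end of the chain at a time. The methylene end C8 meets C9, the carbon with the chlorine, and the C8-C9 bond forms. The other end of the chain, N2, meets C7, the carbon with the hydrogen, and the N2-C7 bond forms. Two bonds form in this step, and none breaks. C8-N6 drops to a single bond, and C9-C7 drops to a double bond. The propanoyl group and the methyl group are carried along as drawn.

New in the product is a five-membered ring of N2, N6, C8, C9 and C7, neutral at every atom, with its one double bond between C9 and C7: N2 bears the propanoyl group, N6 the methyl group, C8 two hydrogens, C9 the chlorine and C7 its hydrogen.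

B3LYP-D3(BJ)/def2-SVP, gas phase, for energies, geometries and harmonic frequencies alike; in this class two molecules meet at the saddle point, and both barriers count from the separated molecules. Added here is the change in zero-point energy, the energy that a molecule's vibrations keep even at absolute zero. In electronic energy 8.1 kcal/mol, with zero-point energy 8.9 kcal/mol: this reaction's correction comes to +0.8 kcal/mol. Over 54 counted reactions of the class: a median of +1.0 kcal/mol, +0.7 kcal/mol to +1.2 kcal/mol for four in five. A margin of 0.3 kcal/mol around the electronic barrier plus 1.0 kcal/mol took in at least four in five of these reactions: keep it for a further reaction. For this reaction the sum is 9.1 kcal/mol, the computed barrier 8.9 kcal/mol: a gap of 0.2 kcal/mol, inside the margin.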